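`CN[CH:9]([OH:1])[CH:6]=[O:7]`

On C9 of the reactant sit the methylamino group, through its nitrogen, the hydroxyl group of O1 and H1, and the hydrogen H9; next to C9 stands C6, the carbon of an aldehyde group, with its own hydrogen and its double bond to O7: `CN[CH:9]([OH:1])[CH:6]=[O:7]>>CN[C:9](=[O:1])[CH2:6][OH:7]`. A carbon-hydrogen bond forms, a hydrogen-oxygen bond forms, a carbon-hydrogen bond breaks, a hydrogen-oxygen bond breaks, a carbon-oxygen single bond becomes a double bond and a carbon-oxygen double bond becomes a single bond: this pattern the step shares with the other members of its class, steps that start from one molecule, all from two public data sets, all recomputed alike. The sorting looks at the changing bonds and at which of them share an atom, at nothing beyond in the molecule; the members hold up to 10 non-hydrogen atoms.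

Which hydrogens change place? There are two, and they travel in the same direction along the chain. H9 passes from carbon to carbon: C9-H9 breaks and C6-H9 forms. H1 passes from oxygen to oxygen: O1-H1 breaks and O7-H1 forms.

What becomes of the two carbon-oxygen bonds? C9-O1 rises to a double bond, and C6-O7 drops to a single bond.

How are these atoms linked at the saddle point? In the calculation the reacting atoms form a ring of six atoms there: C9, H9, C6, O7, H1 and O1.

What is new in the product? The product `CN[C:9](=[O:1])[CH2:6][OH:7]` is an amide: C9 now bears O1 as its carbonyl oxygen and has no hydrogen, while C6 bears two hydrogens and a hydroxyl group.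

Both barriers are electronic energies in the gas phase, counted from the minimum at the reactant end of the path, on geometries from B3LYP-D3(BJ)/def2-SVP. -0.7 kcal/mol: by so much this step's barrier moves from B3LYP/def2-SVP, 32.7 kcal/mol, to B3LYP-D3(BJ)/def2-SVP, 32.0 kcal/mol. That move has a median of -0.5 kcal/mol in its class (80 steps computed alike) and runs from -1.2 kcal/mol to +0.1 kcal/mol in eight of ten: this step lies inside that span. A small median move, -0.5 kcal/mol: the allowance is what to mind; for a next step computed alike expect the barrier at B3LYP-D3(BJ)/def2-SVP within 0.7 kcal/mol of its barrier at B3LYP/def2-SVP plus the class's median: the sum lay that near in eight of ten or more of the steps counted. With nothing added this step's barriers at B3LYP/def2-SVP and at B3LYP-D3(BJ)/def2-SVP lie 0.7 kcal/mol apart; with the median added the sum reads 32.2 kcal/mol and misses by 0.2 kcal/mol: within the allowance. This step is itself among the 80 steps counted.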